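Which bonds have to be made and broken in `c1ccc([N+:4](=[CH2:2])[O-:8])cc1.FC(F)[C:9]#[CH:6]>>FC(F)[C:9]1=[CH:6][CH2:2][N:4](c2ccccc2)[O:8]1`? As drawn, from left to right, this step is a 1,3-dipolar cycloaddition of a nitrone to an alkyne.

C2-C6 and O8-C9 are the two bonds that form, and no pair of atoms comes apart. C2-N4 drops to a single bond, and C6-C9 drops from a triple to a double bond.

What does each molecule bring to these bonds? In `[CH2:2]=[N+:4]([O-:8])c1ccccc1`, C2 is an unsubstituted methylene end, double-bonded to N4. N4 carries the formal positive charge and a phenyl ring, and O8, bonded to N4, carries the formal negative charge. In `[CH:6]#[C:9]C(F)F`, the triple bond C6-C9 stands at the end of the chain: C6 bears one hydrogen, and C9 bears a difluoromethyl group.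

What is new in `FC(F)[C:9]1=[CH:6][CH2:2][N:4](c2ccccc2)[O:8]1`? A five-membered ring closes through the two new bonds. N4 and O8 carry no formal charge in it, C2 is a methylene between N4 and C6, and C9 bears O8 beside its difluoromethyl group.

On geometries from B3LYP-D3(BJ)/def2-SVP throughout: electronic energies in the gas phase, with barriers from the complex of the two partners. This step's barrier is 10.8 kcal/mol at B3LYP/def2-SVP and 9.2 kcal/mol at B3LYP-D3(BJ)/def2-SVP: it moves by -1.6 kcal/mol. Computed alike, 55 steps of its class show a median move of -1.9 kcal/mol; eight of ten are found in the span from -3.0 kcal/mol to -0.6 kcal/mol: this step lies inside that span. The barrier at B3LYP-D3(BJ)/def2-SVP of a next step computed alike is estimated by its barrier at B3LYP/def2-SVP with the class's median added, give or take 1.3 kcal/mol: for eight of ten or more of the counted steps the allowance was enough. Left as it stands, this step's 10.8 kcal/mol at B3LYP/def2-SVP lies 1.6 kcal/mol from its barrier at B3LYP-D3(BJ)/def2-SVP; the sum comes to 8.9 kcal/mol with the median, 0.3 kcal/mol away: within the allowance. This step is itself among the 55 steps counted.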